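Which bonds does the step `O=c1o[cH:1][cH:8][cH:7][c:4]1Cl.CC(C)(C)[C:9]#[CH:3]>>CC(C)(C)[C:9]1=[CH:3][C@@:4]2(Cl)C(=O)O[C@@H:1]1[CH:8]=[CH:7]2` make and break, and what stands at the atoms that react?

The step drawn here, read from left to right, is a Diels-Alder reaction of a 2-pyrone with an alkyne.

C4-C3 and C1-C9 are the two bonds to be made, and the drawing breaks none. The pyrone `O=c1o[cH:1][cH:8][cH:7][c:4]1Cl` is a six-membered ring of C1, C8, C7, C4, a carbonyl carbon and a ring oxygen. C1 bears a hydrogen and is bonded to the ring oxygen, while C4 bears the chlorine and is bonded to the carbonyl carbon. The alkyne `[CH:3]#[C:9]C(C)(C)C` has a hydrogen on its terminal carbon C3 and a tert-butyl group on C9. C4 bonds to the hydrogen-bearing C3, and C1 bonds to C9, the carbon with the tert-butyl group. In the product `CC(C)(C)[C:9]1=[CH:3][C@:4]2(Cl)[CH:7]=[CH:8][C@H:1]1OC2=O`, C4-C7 and C8-C1 each drop to a single bond, C7-C8 rises to a double bond, and C3-C9 drops to a double bond. C1 and C4 are now bridgeheads joined by three two-atom bridges: C8 with C7, C9 with C3, and the ring oxygen with the carbonyl carbon.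

As its zero a barrier has the separated molecules; every barrier here is an electronic energy at B3LYP-D3(BJ)/def2-SVP; nothing was optimised in a solvent model: the gas-phase geometries are kept, and the energy in such a model is computed on them as they are.

For this step a barrier of 18.2 kcal/mol in the gas phase stands beside one of 19.4 kcal/mol in a conductor-like polarizable continuum model of acetonitrile: a change of +1.2 kcal/mol.

Looking at all 389 counted steps of this class, the median shift of the barrier is +1.3 kcal/mol; eight of ten lie between +0.4 kcal/mol and +2.2 kcal/mol; this step is one of the counted; it lies within that span.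

As for a further step of this class, its barrier in the gas phase plus 1.3 kcal/mol stands for the one in the conductor-like model of acetonitrile, the margin being 0.9 kcal/mol, the span's greatest distance from the median; the margin is as wide as the shift scatters in the class and says nothing of a model's accuracy; at 0.9 kcal/mol the margin is over half of the median's 1.3 kcal/mol: the rule says which way the barrier shifts rather than how far.

Worked through for this step, 18.2 kcal/mol plus 1.3 kcal/mol equals 19.5 kcal/mol, while the conductor-like model of acetonitrile gives 19.4 kcal/mol, a distance of 0.1 kcal/mol, inside the margin; without the 1.3 kcal/mol of the rule the gap is 1.2 kcal/mol.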